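What sits on the reacting atoms in `CC(C)NC[C@@H](O)COc1ccccc1[C:6](n1ccc(=O)cc1)=[CH2:8].F[C:5](F)F>>CC(C)NC[C@@H](O)COc1ccccc1[C:6](n1ccc(=O)cc1)[CH2:8][C:5](F)(F)F`? C8 is a methylene end, with two hydrogens and a double bond to C6. C6 carries a benzene ring and the nitrogen of a six-membered ring that has a ring carbonyl group opposite that nitrogen. On the benzene ring, the carbon next to the one bonded to C6 bears an ether oxygen, and the chain on that oxygen holds a hydroxyl group and an isopropylamino group. C5 carries three fluorines and is the radical centre.

Which bonds change? As drawn, the step is an addition of a carbon radical at the methylene end of a vinyl arene. One bond forms, C8-C5. C8-C6 becomes single, and the product as drawn carries its unpaired electron on C6.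

How far apart are C5 and C8 in the transition state? The computed structure shows C8-C5 at 2.55 Å at the saddle point, with C8-C6 measuring 1.34 Å at the transition state.

What does C8-C6 look like on either side of that structure? The computation gives C8-C6 at 1.33 Å at the reactant end of the path, and a C8-C6 distance of 1.50 Å at the path's end. For the new bond, the optimised structure shows C8-C5 measuring 1.52 Å at the product end of the path.

How high is the barrier, and where does the step finish? For the energies, gas-phase electronic energy is meant, counted from the complex of both partners. Energies and coordinates rest on OrbMol v2, a neural network potential. The addition of the radical to C8 has a barrier of 1.6 kcal/mol. The step closes with a reaction energy of -40.5 kcal/mol, from start to end of the path. The start is one located arrangement of the partners, in one conformer, which need not be the lowest. The potential was built to copy ωB97M-V in def2-TZVPD.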